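Straight off the drawing: `CO[C:5](=[O:2])[N-:9][N+:7]#[C:6]c1cccc(Cl)c1>>CO[c:5]1[o:2][c:6](-c2cccc(Cl)c2)[n:7][n:9]1`. C5 is a carbonyl carbon: it carries a methoxy group, a double bond to O2 and a single bond to N9. N9 bears the formal negative charge, and its neighbour N7 bears the formal positive one. N7 is joined to C6 by a triple bond, and C6 carries a meta-chlorophenyl group. The reactant is an open chain, a nitrile imine with the methoxycarbonyl group on its end nitrogen N9, and the atoms O2, C5, N9, N7 and C6 run in a row along it. One new bond appears: C6-O2 forms between the carbonyl oxygen and the nitrile carbon, and it closes the chain on itself. No bond breaks. In the same step, C5-O2 drops to a single bond, N9-C5 rises to a double bond, and C6-N7 drops from a triple to a double bond. O2 is now bonded to both C5 and C6. The product is a neutral ring of five atoms: one oxygen, two nitrogens and two carbons.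

This reaction's class has a card (the numbers of one class's reactions, counted together), which rests on 31 reactions of our own computing; each is, as drawn, a ring closure of an N-acyl nitrile imine to a 1,3,4-oxadiazole; all of them start from a nitrile imine with a methoxycarbonyl group on the end nitrogen and a carbon group on the nitrile carbon. Electronic energies throughout, at ωB97M-V/def2-TZVP//B3LYP-D3(BJ)/def2-SVP in the gas phase; barriers are measured from the minimum at the reactant end of the path. The card's barriers have a median of 7.0 kcal/mol; eight of ten lie between 6.4 kcal/mol and 7.9 kcal/mol. For a member left out, the estimate by the others' median lies 0.6 kcal/mol from its calculated barrier on the mean; it comes within two kcal/mol for 90% of the members. For this reaction, left out of the count, the card says 7.0 kcal/mol. Computed for this reaction itself, the barrier is 7.1 kcal/mol. The range of eight in ten of the card's barriers has this one inside it. The estimate missed by 0.1 kcal/mol, too low; that is smaller than the card's mean error of 0.6 kcal/mol. At the saddle point, C6-O2: between 2.17 Å and 2.24 Å in eight of ten of the card's reactions, 2.23 Å by the card's estimate, 2.23 Å in the calculation.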